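`CO/[CH:8]=[CH:2]\[CH:6]=[CH2:4].O=C[CH:1]=[CH2:9]`

Methoxy on C8, formyl on C1: those two groups stand right on reacting atoms in `CO/[CH:8]=[CH:2]\[CH:6]=[CH2:4].O=C[CH:1]=[CH2:9]>>CO[C@H:8]1[CH:2]=[CH:6][CH2:4][C@H:1](C=O)[CH2:9]1`. One molecule is an open-chain diene with its four carbons in the order C8, C2, C6, C4. Double bonds join C8 to C2 and C6 to C4, and a single bond joins C2 to C6. C8 carries the methoxy oxygen and one hydrogen, and C4 is a methylene end. The other molecule is acrolein, an aldehyde whose alkene joins C1, which holds the formyl group, to C9, a methylene end. Two bonds form, C4-C1 and C8-C9. C2-C8 drops to a single bond, C4-C6 drops to a single bond, C1-C9 drops to a single bond, and C6-C2 rises to a double bond. The product has a new six-membered carbocycle, in which C8 now bears C9 beside its methoxy group and C1 now bears C4 beside its formyl group. The transition state treated here is the endo one, with formyl as the reference group, and it is s-cis at the carbonyl group on C1.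

The numbers of 31 reactions of our own computing, each, as drawn, a Diels-Alder reaction, stand together on a card (a summary in numbers, counted over reactions of one class) of this reaction's class; without exception they pair a 1-substituted open-chain diene with a monosubstituted alkene; for each the path counted is the one that puts the dienophile's carbonyl, cyano or nitro group on its double bond endo (under the diene, towards its two inner carbons) and places the carbon that bears it 1,3 to the diene's substituted carbon on the new ring. A barrier counts from the separated molecules; all energies are electronic, at ωB97M-V/def2-TZVP//B3LYP-D3(BJ)/def2-SVP in the gas phase. 18.5 kcal/mol is the card's median barrier, and 14.6 kcal/mol to 22.4 kcal/mol holds eight of ten of its barriers. Tried on its own members, each left out in turn, the median of the others misses the calculated barrier by 3.6 kcal/mol on the mean; 10% of these estimates lie within two kcal/mol. Made without this reaction, the estimate is 17.6 kcal/mol. The calculation on this reaction itself puts the barrier at 20.4 kcal/mol. That lies inside the span of the card's middle eight tenths. The estimate is 2.8 kcal/mol too low; this miss is smaller than the card's mean error, 3.6 kcal/mol. For the two forming bonds the card keeps two counts: one of the shorter and one of the longer in each reaction; at the saddle point, the shorter forming bond (C8-C9 here): between 2.06 Å and 2.15 Å in eight of ten of the card's reactions, 2.11 Å by the card's estimate, 2.08 Å in the calculation; the longer forming bond (C4-C1 here): between 2.33 Å and 2.52 Å in eight of ten of the card's reactions, 2.42 Å by the card's estimate, 2.42 Å in the calculation.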